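`c1cccc(CN2S([N:7]=[C:3]([C:6](=[O:4])[NH:8][c:2]3cccc[cH:1]3)C=C2c2ccc(Cl)cc2)(=O)=O)c1`

The part that moves is the amide link C6-N8, which joins the carbonyl carbon C6 to the nitrogen N8 on the side chain of this ring. Here is the molecule: `c1cccc(CN2S([N:7]=[C:3]([C:6](=[O:4])[NH:8][c:2]3cccc[cH:1]3)C=C2c2ccc(Cl)cc2)(=O)=O)c1` The step is a turn about the bond from carbon to nitrogen of an N-aryl amide. N8 carries H8 and a phenyl ring through C2, while C6 carries O4 and hangs from C3, a ring carbon double-bonded to N7, in a ring that also holds a sulfonyl group, a benzyl-bearing nitrogen and a chlorophenyl-bearing carbon. Both energies and geometries were produced by OrbMol v2 (a neural network potential).

The forecaster, with only the drawing and the motion in hand, took C6-N8 for a secondary amide bond with partial double-bond character, its nitrogen lone pair shared with the carbonyl but also partly with the aryl ring, which pulled the barrier below that of an alkyl amide. The electron-poor imine-type carbon C3, beside the sulfonyl group, made the carbonyl more demanding of that lone pair and pushed the barrier back up a little. At the start H8 sat on the oxygen side, which put the aryl group against the heterocycle in the less favoured cis amide, and the ring was thought to twist out of plane to avoid C3 and its neighbours, giving up some conjugation. The end was read as the usual trans arrangement, with C2 beside O4, the aryl ring free to lie flat with the hydrogen on C1 near the oxygen, and H8 pointing toward N7 for a weak contact. The step was therefore judged clearly downhill, partly from the amide preference and partly from relieved strain and that contact. The barrier from the strained start was then taken as the usual figure for the stable trans form minus this difference. At the saddle the lone pair was expected to leave conjugation with the carbonyl, which would stretch C6-N8.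

Now the calculation. The side of O4 is held by H8 in the starting form and by C2 in the final form. The torsion O4-C6-N8-H8 is about -5° in the starting form, 113° at the top of the barrier and about 180° in the final form. In the starting form the torsion O4-C6-N8-C2 is about -165°, at the top of the barrier -122°, in the final form about 0°. At the top of the barrier both groups on N8 lean away from O4, one on each face of the carbonyl plane. How far does the axis stretch on the way up? C6-N8 moves from 1.36 Å in the starting form to 1.43 Å at the top of the barrier and to 1.35 Å in the final form. What happens at the oxygen end? In the starting form C6-O4 is 1.21 Å, at the top of the barrier 1.20 Å, in the final form 1.21 Å. What happens to the shape at N8? The angle sum at N8 moves from 357° through about 335° at the top of the barrier to 360°. Which other parts move? The group joined through N8-C2 turns as well. The departure from flat about N8-C2 is about 80° in the starting form, about 50° at the top of the barrier and about 10° in the final form. C6-C3 turns as well on the way. Does H8 get near N7 along the way? The contact H8···N7 stands at 2.6 Å at the top of the barrier, against 3.9 Å in the starting form and 2.1 Å in the final form.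

Those are the shapes along the path. The potential aims to copy ωB97M-V in def2-TZVPD. Next come the energies. Barriers count from the starting form, in gas-phase electronic energy. The step makes a climb of 11.2 kcal/mol to the saddle point. The path began from a single initial conformer. The end lies 6.2 kcal/mol below the start. The final form faces 17.4 kcal/mol for the reverse step. Just one of the two paths over the top was followed.

Now the scores for the forecast. The guess for the barrier, 13.5 kcal/mol, lay 2.3 kcal/mol too high. The forecast of -6.0 kcal/mol for the end minus the start lay 0.2 kcal/mol too high. For the axis at the transition state the guess, 1.43 Å, equals what was computed.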